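`C[C:3]1=[C:8](Cl)[C@@H:5]2CC[C@H:1]1[C:9]2=[O:7]`

How much does the barrier for this step change when I switch the level of theory?

Let us start from the drawing. The carbonyl carbon C9, with its oxygen O7, bridges C1 and C5. C1 is bonded to C3, which carries a methyl group, and C5 is bonded to C8, which carries the chlorine. C3 and C8 share the double bond of the reactant, and a chain of two methylene groups links C1 to C5. As drawn, the reaction is `C[C:3]1=[C:8](Cl)[C@@H:5]2CC[C@H:1]1[C:9]2=[O:7]>>C[C:3]1=[CH:1]CC[CH:5]=[C:8]1Cl.[C-:9]#[O+:7]`.

Read from left to right, two bonds break, C5-C9 and C1-C9, and C9 departs with O7. C5-C8 and C3-C1 rise to double bonds, C9-O7 rises to a triple bond, and C8-C3 drops to a single bond. What stays behind is a ring of six carbons that still bears the methyl group and the chlorine.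

The step drawn here, read from left to right, is a cheletropic loss of carbon monoxide from a cyclic ketone to a diene.

The saddle point and the minima on both sides were optimised at B3LYP-D3(BJ)/def2-SVP, and every other level is a single point on those geometries. So your question becomes a sharper one: what happens to the barrier when we exchange the level of the energy and leave the structures alone? And how high is the barrier at each level?

Barriers are counted from the reactant at its lowest located minimum; unless something else is named they are given in electronic energy, in the gas phase, at B3LYP-D3(BJ)/def2-SVP.

Begin with the dispersion term: at B3LYP-D3(BJ)/def2-SVP, in electronic energy, the D3(BJ) dispersion term moves the barrier, counted from the reactant at its lowest located minimum, by 0.7 kcal/mol, which counts as about the same. Now take the basis set: going from B3LYP-D3(BJ)/def2-SVP to B3LYP-D3(BJ)/6-31G(d)//B3LYP-D3(BJ)/def2-SVP, in electronic energy in the gas phase, lowers the barrier, counted from the reactant at its lowest located minimum, by 1.4 kcal/mol. The remaining single point exchanges functional and basis set at once: going from B3LYP-D3(BJ)/def2-SVP to ωB97X-D/def2-TZVP//B3LYP-D3(BJ)/def2-SVP, in electronic energy in the gas phase, raises the barrier, counted from the reactant at its lowest located minimum, by 5.4 kcal/mol.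

What, then, are the barriers themselves? With the saddle point and the minima on both sides kept as optimised at B3LYP-D3(BJ)/def2-SVP, the barrier in electronic energy above the reactant at its lowest located minimum in the gas phase comes to 35.3 kcal/mol at B3LYP-D3(BJ)/def2-SVP, 36.0 kcal/mol at B3LYP/def2-SVP, 33.9 kcal/mol at B3LYP-D3(BJ)/6-31G(d) and 40.7 kcal/mol at ωB97X-D/def2-TZVP.

Now the reaction energies, in the same order of levels. The calculation arrives at a reaction energy in electronic energy between the separate, relaxed molecules of the two sides at B3LYP-D3(BJ)/def2-SVP in the gas phase that comes to 11.8 kcal/mol. Beside it stands a reaction energy in electronic energy between the separate, relaxed molecules of the two sides at B3LYP/def2-SVP//B3LYP-D3(BJ)/def2-SVP in the gas phase that comes to 7.8 kcal/mol. Then comes a reaction energy in electronic energy between the separate, relaxed molecules of the two sides at B3LYP-D3(BJ)/6-31G(d)//B3LYP-D3(BJ)/def2-SVP in the gas phase that comes to 12.0 kcal/mol, and the series closes with a reaction energy in electronic energy between the separate, relaxed molecules of the two sides at ωB97X-D/def2-TZVP//B3LYP-D3(BJ)/def2-SVP in the gas phase that comes to 10.9 kcal/mol.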